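In `COC(OC)[C:4]#[N+:8][CH-:7][C:10](C)=[C:3](C)[CH3:6]>>COC(OC)/[CH:4]=[N:8]/[CH:7]=[C:10](/C)[C:3](C)=[CH2:6]`, H6-C4 has to be made and H6-C6 has to be broken. The step drawn here, read from left to right, is a [1,6] shift of hydrogen from a methyl group, cis to the dipole on the far carbon of the vinyl group, to the nitrile carbon of a C-vinyl nitrile ylide, giving a 2-azatriene. The reactant `COC([C:4]#[N+:8][CH-:7][C:10](C)=[C:3](C)[CH3:6])OC` is an open chain with its formal charges on neighbouring atoms: N8 bears the positive charge and C7, a carbon with one hydrogen, the negative one. C4 is bound to N8 by a triple bond, and its other neighbour is a carbon that carries two methoxy groups and one hydrogen. C7 is attached to C10, which bears a methyl group and is doubly bound to C3. Besides a methyl group of its own, C3 bears C6, the methyl carbon that holds H6 among its three hydrogens. In the product `[CH2:6]=[C:3](C)/[C:10](C)=[CH:7]\[N:8]=[CH:4]\C(OC)OC`, C4 bears the former H6, and a double bond joins C4 and N8. C6-C3 rises to a double bond, leaving C6 as a methylene end with two hydrogens. C10-C7 rises to a double bond, and C3-C10 drops to a single bond. Neither formal charge remains. Geometries from B3LYP-D3(BJ)/def2-SVP; on them electronic energies in the gas phase, barriers from the reactant at its lowest located minimum. The barrier of this step: 14.6 kcal/mol at B3LYP/def2-SVP; 12.6 kcal/mol at B3LYP-D3(BJ)/def2-SVP; the move, -2.0 kcal/mol. In its class, 166 steps computed alike, the same change comes to -1.9 kcal/mol in the median and to between -3.2 kcal/mol and -0.7 kcal/mol in eight of ten: this step lies inside that span. The B3LYP-D3(BJ)/def2-SVP barrier of a next step computed alike is estimated from its B3LYP/def2-SVP barrier by adding the class's median, and 1.3 kcal/mol is the allowance: it held in eight of ten or more of these steps. Left as it stands, this step's 14.6 kcal/mol at B3LYP/def2-SVP lies 2.0 kcal/mol from its barrier at B3LYP-D3(BJ)/def2-SVP; the sum with the median is 12.7 kcal/mol, 0.1 kcal/mol the distance left: within the allowance. This step is not among the 166 steps counted.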